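What happens at the labelled atoms in `C[C:3](=[O:4])[SiH2:1]c1ccccn1>>C[C:3][O:4][SiH2:1]c1ccccn1`, and what does the calculation give for the barrier of this step? Si1-O4 has to form, Si1-C3 has to break, and C3-O4 drops to a single bond. The step drawn here, read from left to right, is a 1,2-shift of silicon from carbon to oxygen in an acylsilane.

The reactant, `C[C:3](=[O:4])[SiH2:1]c1ccccn1`, is a neutral molecule built around a carbonyl group: C3 carries a methyl group, a double bond to O4 and a single bond to Si1, and O4 is bonded to C3 alone. Si1 has four single bonds as drawn: one to C3, two to hydrogens and one to a pyridine ring. That ring has six atoms, five carbons and one nitrogen, and it is joined to Si1 through the carbon next to the nitrogen. The ring nitrogen therefore stands two bonds away from Si1; it carries no label, and none of its bonds is among those that change. The methyl group on C3, as well as the two hydrogens and the pyridine ring on Si1, stay attached where they are drawn.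

In the product, `C[C:3][O:4][SiH2:1]c1ccccn1`, the new link is the Si1-O4 bond: O4 now bridges C3 and Si1, with a single bond to each. Si1 again has four single bonds, with O4 in the place of C3. C3 now bears two bonds, one to the methyl group and one to O4, with no hydrogen and no formal charge drawn on it: it is a carbene carbon in a neutral molecule.

Geometries from B3LYP-D3(BJ)/def2-SVP; on them electronic energies in the gas phase, barriers from the reactant at its lowest located minimum. Between B3LYP-D3(BJ)/def2-SVP and B3LYP-D3(BJ)/def2-TZVP this step's barrier moves by -3.7 kcal/mol: from 35.9 kcal/mol to 32.2 kcal/mol. In its class, 81 steps computed alike, the same change comes to -3.6 kcal/mol in the median and to between -4.1 kcal/mol and -3.2 kcal/mol in eight of ten: this step lies inside that span. For a next step of this class computed alike: add the class's median to the barrier at B3LYP-D3(BJ)/def2-SVP and allow for 0.5 kcal/mol: in eight of ten or more of these steps the sum lay that near the barrier at B3LYP-D3(BJ)/def2-TZVP. For this step the sum is 32.3 kcal/mol and the barrier at B3LYP-D3(BJ)/def2-TZVP 32.2 kcal/mol: 0.1 kcal/mol apart, within the allowance; with nothing added the two barriers lie 3.7 kcal/mol apart; this step is itself among the 81 steps counted.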